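The bonds to be made and the double bonds to be given up stand between the labelled atoms of `CC[C:7](C)=[C:2]=O.COC(=O)OC[CH:8]=[O:6]>>CC[C@:7]1(C)[C:2](=O)[O:6][C@@H:8]1COC(=O)OC`. The step drawn here, read from left to right, is a [2+2] cycloaddition of a ketene with a carbonyl compound to a beta-lactone. On the left stands the ketene `CC[C:7](C)=[C:2]=O`: C7 carries a methyl group and an ethyl group and is doubly bonded to C2, and C2 bears a terminal oxygen through a further double bond. Its partner `COC(=O)OC[CH:8]=[O:6]` is an aldehyde: C8 carries one hydrogen, is doubly bonded to O6, and is attached to a methylene group whose oxygen belongs to a methyl carbonate. On the right stands one product, `CC[C@:7]1(C)[C:2](=O)[O:6][C@@H:8]1COC(=O)OC`. This molecule contains a four-membered ring. The new bond C7-C8 joins the ketene's substituted carbon to the aldehyde carbon, and the new bond C2-O6 joins the ketene's central carbon to the aldehyde oxygen. C7-C2 drops to a single bond, and C8-O6 drops to a single bond. C2 is now the carbonyl carbon of a cyclic ester. C7 and C8 are both stereocentres, each drawn with a defined configuration.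

Each reaction energy is taken between the separate, relaxed molecules of the two sides; only the level of the energy changes: the geometries are those of B3LYP-D3(BJ)/def2-SVP; the energies are electronic, in the gas phase. For this step the calculation gives a reaction energy of -34.7 kcal/mol at M06-2X/def2-TZVP and of -36.9 kcal/mol at ωB97M-V/def2-TZVP, a shift of -2.2 kcal/mol. In this class, with 383 steps counted, the shift has its median at -1.7 kcal/mol; -2.2 kcal/mol to -1.2 kcal/mol holds eight of ten; this step is among those counted and lies at the lower end of that span. As to a further step of the class, the reaction energy at ωB97M-V/def2-TZVP is estimated as the one at M06-2X/def2-TZVP less 1.7 kcal/mol, usually to within 0.5 kcal/mol (how far the span above reaches from its median); it is the shift's spread that the margin measures: how near either level comes to the true value is another matter. Applied to this step, the rule turns -34.7 kcal/mol into -36.4 kcal/mol (less 1.7 kcal/mol); the value computed at ωB97M-V/def2-TZVP is -36.9 kcal/mol, 0.5 kcal/mol away, inside the margin.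

How often such an estimate holds was counted on some computed cases of the class; for further cases it may hold less often.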